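A: Begin with the bonds, and take the first reaction as drawn: `C[C-:2]=[N+:5]=[CH2:13].N[C:4]#[CH:6]>>C[C:2]1=[N:5][CH2:13][CH:6]=[C:4]1N`. C4-C2 forms and C13-C6 forms. Nothing in this drawing is cut apart.

B: Who are the two partners?

A: `C[C-:2]=[N+:5]=[CH2:13]` has a reacting chain that runs C2, N5, C13. C2 carries a methyl group and a formal negative charge, N5 a formal positive charge, and C13 is a methylene end. `N[C:4]#[CH:6]` is a terminal alkyne. C4 bears an amino group and C6 bears a hydrogen.

B: Which end of the chain meets which alkyne carbon?

A: The charged carbon C2 joins the amino-bearing C4. The methylene carbon C13 joins the terminal carbon C6. Two open molecules thus close into one ring, `C[C:2]1=[N:5][CH2:13][CH:6]=[C:4]1N`.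

B: What is there at the end that was not there at the start?

A: A five-membered ring with one nitrogen in it. Both formal charges are gone from the drawing. C13-N5 drops to a single bond. The link between C4 and C6, drawn triple in the alkyne, is drawn double in the ring. The methyl group stays on C2 and the amino group stays on C4, now on neighbouring ring atoms.

B: Now the other one. Which bonds form or break there?

A: The second reaction as drawn: `CC(C)[C:8]12O[N:9]1[C:11](O)=[CH:12]2>>CC(C)[c:8]1o[n:9][c:11](O)[cH:12]1`. C8-N9 breaks. Nothing new is joined.

B: Describe the starting molecule.

A: `CC(C)[C:8]12O[N:9]1[C:11](O)=[CH:12]2` is a bicycle. A three-membered ring of carbon, oxygen and nitrogen shares one edge with a four-membered ring of three carbons and that same nitrogen. The shared edge is the bond between C8 and N9. C8 also bears an isopropyl group, C11 bears a hydroxy group, and C12 bears a hydrogen.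

B: And when the shared edge goes?

A: The two small rings merge into one, `CC(C)[c:8]1o[n:9][c:11](O)[cH:12]1`. It is a five-membered ring with oxygen and nitrogen side by side, an isoxazole. C8-C12 gains double-bond character, and C11-N9 gains double-bond character, while C11-C12 loses double-bond character. The oxygen keeps both of its neighbours, C8 and N9. The isopropyl and hydroxy groups stay where they were.

B: Where are the two alike, read off the drawings alone?

A: Each ends in a single molecule with a five-membered ring that holds a nitrogen. Each keeps all of its substituents in place. In each, the changes run through carbon and nitrogen atoms of the ring.

B: And where do they part?

A: One builds its ring out of open chains, the other opens a bicycle into its ring. One starts with formal charges, the other has none. One has an oxygen in the ring, the other has none. The groups differ too: methyl and amino here, isopropyl and hydroxy there.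

B: On the count of what goes in, the first reaction starts from two molecules, the second reaction from one; in neither is a hydrogen among the atoms whose bonds form or break.

A: Then how high is each barrier, and in which kind of energy?

B: All barriers here stand at ωB97M-V/def2-TZVP on geometries from B3LYP-D3(BJ)/def2-SVP in the gas phase; the first reaction's barriers are counted from the separated molecules, the second's from the minimum at the reactant end of the path.

A: Zero-point and thermal terms come from the frequencies at B3LYP-D3(BJ)/def2-SVP, at 298.15 K.

B: The first reaction's barrier in kcal/mol: electronic energy 8.2; with zero-point energy 9.4; enthalpy 8.8; free energy (harmonic, 1 atm) 20.3; free energy (low modes after Grimme, 1 M) 18.7.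

A: The barrier of the second reaction, kind by kind, in kcal/mol: 21.3 (electronic energy), 20.1 (with zero-point energy), 20.1 (enthalpy), 19.4 (free energy, harmonic, 1 atm), 19.9 (free energy, low modes after Grimme, 1 M).

B: What happens in each reaction between enthalpy and free energy?

A: In the calculation, from enthalpy to free energy (harmonic, 1 atm) the first reaction's barrier shifts by +11.5 kcal/mol and the second reaction's by -0.7 kcal/mol; 12.2 kcal/mol lies between the two steps, and the higher one is the first reaction's.

B: How do such steps stand among other computed reactions of the same make?

A: Set among its own kind, +11.5 kcal/mol is the first reaction's step from enthalpy to free energy; the 1,302 computed reactions from two molecules have a median of +12.4 kcal/mol, with the first tenth at +10.4 kcal/mol and the last at +14.0 kcal/mol: it lies between the two tenths.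

B: For the ring opening the computed count says that the second reaction's step from enthalpy to free energy, -0.7 kcal/mol, lies between the first and the last tenth of the 6,951 computed reactions from one molecule: median +0.4 kcal/mol, first and last tenth -0.7 kcal/mol and +1.7 kcal/mol.

A: The last entry of each ladder also changes the standard state. What does that do?

B: At 298.15 K a move of the standard state from 1 atm to 1 M takes 1.9 kcal/mol (RT ln 24.46) off a free-energy barrier where two molecules become one saddle point, as in the first reaction; where one species goes in, as in the second reaction, it changes nothing.

A: Now put the two ends of the ladders side by side.

B: By the computed numbers, in electronic energy the second reaction's barrier is the higher by 13.1 kcal/mol, in free energy (low modes after Grimme, 1 M) by 1.2 kcal/mol: the gap has shrunk by 11.9 kcal/mol.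

A: Is that a feature of this pair alone, or of other pairs as well?

B: The step from enthalpy to free energy is the higher for the reaction from two molecules, as in 100 of 100 pairs of this kind.

A: Where two molecules must meet, the saddle point has less freedom of motion than the separate molecules; the entropy lost, times the temperature, adds to the free-energy barrier.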